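I start with the bonds to make and break, and I read them off `N#CC[N+:7]([B-:1](Cl)(Cl)[CH2:5][CH:2]=[CH2:4])=[CH2:6]>>N#CC[N:7]([B:1](Cl)Cl)[CH2:6][CH2:4][CH:2]=[CH2:5]`. C4-C6 forms. C5-B1 breaks. As drawn, from left to right, this step is a transfer of the allyl group from boron to the imine carbon within the adduct of an allylborane with an imine, over a ring of six, giving an aminoborane.

Now I go through the atoms around those two bonds. B1 carries two chlorine atoms and the chain through C5, and it bears the formal negative charge. N7 bears the formal positive charge. N7 also holds a methylene carrying the cyano group, and its double bond runs to C6, a methylene end. The drawing demands more than the two main bonds. C4-C2 drops to a single bond and C2-C5 rises to a double bond. N7-C6 drops to a single bond. B1-N7 is drawn single on both sides. I note that and move on.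

Now I turn to the saddle point. The bond orders are of Wiberg's kind, in the IAO basis and the charges are IAO charges, at B3LYP-D3(BJ)/def2-SVP. At the saddle point the reacting atoms form a ring of six, in a boat. How long are the two main bonds there? I find lengths of 2.05 Å for C4-C6 and 1.87 Å for C5-B1 at the transition state. For reference, the reactant carries a C5-B1 distance of 1.63 Å at the reactant end of the path, and the product carries a C4-C6 distance of 1.54 Å at the product end of the path.

How far has each bond come? In the calculation, C4-C6 has covered 48% of the way to its product bond order at the transition state, and C5-B1 has covered 33% of the way to its product bond order. I can now rank them: at the transition state, C4-C6 is further along than C5-B1. Which bond carries the motion over the saddle point? I see a single imaginary frequency of 435i cm-1, and C4-C6 makes up 67% of the stretching of the two forming and breaking bonds in the imaginary mode.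

What about the nitrogen atom's two bonds? The same structure has N7-C6 with a bond order of 1.34 at the transition state and B1-N7 with a bond order of 0.94.

Where does the saddle point lie between reactant and product? On average the two forming and breaking bonds stand at 40% of their change in bond order, and the saddle point is central. Is there any intermediate on the way? I settle that next: the path has a single stage.

How high is the pass? I fix my convention here: unless the sentence names something else, read every energy as electronic energy at ωB97M-V/def2-TZVP on geometries from B3LYP-D3(BJ)/def2-SVP in the gas phase and every barrier as measured from the minimum at the reactant end of the path. In the calculation, level after level on the same structures (the saddle point and the minima on both sides, from B3LYP-D3(BJ)/def2-SVP), the barrier in electronic energy above the minimum at the reactant end of the path in the gas phase reads 10.0 kcal/mol at B3LYP-D3(BJ)/def2-SVP, 13.1 kcal/mol at M06-2X/6-311+G(d,p), 9.1 kcal/mol at PBE0-D3(BJ)/def2-TZVP, 13.3 kcal/mol at ωB97X-D/6-311+G(d,p) and 13.8 kcal/mol at ωB97M-V/def2-TZVP.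

Where does the step end? I land on a reaction energy that comes to -25.7 kcal/mol in electronic energy between the minima at the two ends of the path at ωB97M-V/def2-TZVP//B3LYP-D3(BJ)/def2-SVP in the gas phase.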